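`N#C/[CH:9]=[CH:3]/[CH2:6][O:8][CH:4]=[CH2:5]>>N#C[C@H:9]([CH2:5][CH:4]=[O:8])[CH:3]=[CH2:6]`

`C[Si](C)(C)/[CH:9]=[CH:3]/[CH2:6][O:8][CH:4]=[CH2:5]>>C[Si](C)(C)[C@@H:9]([CH2:5][CH:4]=[O:8])[CH:3]=[CH2:6]`

As drawn, from left to right, either reaction is a Claisen-type [3,3]-sigmatropic rearrangement of an allyl vinyl or allyl aryl ether, sulfide or amine.

The single change between the two structures is the group on C9: the cyano member carries a cyano group there, the trimethylsilyl member a trimethylsilyl group. The rest of the two drawings is identical, apart from the configuration drawn at C9 in the products, which is arbitrary, as each reaction gives both enantiomers. Each reactant is an ether in which O8 joins a vinyl unit, C4 and C5, to an allyl unit, C6, C3 and C9. C6 is a methylene carbon, and C3 and C9 share a double bond. The six atoms C5, C4, O8, C6, C3 and C9 form an unbroken chain in each reactant, with C5 and C9 at its two ends. In both reactions C5-C9 forms and O8-C6 breaks, in the same step. In that step C4-O8 rises to a double bond, C6-C3 rises to a double bond, C5-C4 drops to a single bond, and C3-C9 drops to a single bond. The changed group stands at one end of the chain, directly on an atom that gains a bond. Each product is an aldehyde: C4 bears O8 as its carbonyl oxygen, C5 is a methylene carbon linking C4 to C9, and C9, a stereocentre, holds the changed group, a hydrogen, C5 and the new vinyl unit of C3 and C6.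

No lower barrier is named where the two lie within 1.0 kcal/mol; either member's barrier starts from the reactant at its lowest located minimum; one set of geometries, from B3LYP-D3(BJ)/def2-SVP, serves both levels; the kind of energy and the medium stay the same throughout: electronic energy, in the gas phase.

The barriers at B3LYP-D3(BJ)/def2-SVP are 30.6 kcal/mol for the cyano member and 26.9 kcal/mol for the trimethylsilyl member; the gap is 3.7 kcal/mol, and the lower barrier is the trimethylsilyl member's.

At ωB97M-V/def2-TZVP one finds a barrier of 36.1 kcal/mol for the cyano member and of 32.7 kcal/mol for the trimethylsilyl member; the gap is 3.4 kcal/mol, and the lower barrier is the trimethylsilyl member's.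

The cyano member's barrier moves by +5.5 kcal/mol from B3LYP-D3(BJ)/def2-SVP to ωB97M-V/def2-TZVP, the trimethylsilyl member's by +5.8 kcal/mol; the gap between the two, counted as the trimethylsilyl member's barrier less the cyano member's, changes from -3.7 kcal/mol to -3.4 kcal/mol, by 0.3 kcal/mol.

For the 1,459 pairs counted in this class, which 1,490 reactions make up, barriers move by 6.2 kcal/mol in the median, gaps by 0.5 kcal/mol, each taken without its sign; in eight of ten pairs the gap moves by 1.1 kcal/mol at most; counted over the 841 pairs whose gap is called at B3LYP-D3(BJ)/def2-SVP: the same order at ωB97M-V/def2-TZVP in 701, the other order in 2, too close to call in 138; the count takes in this pair too.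

Turning to a further pair of the class, the gap at B3LYP-D3(BJ)/def2-SVP carries over to ωB97M-V/def2-TZVP as it is, within 1.1 kcal/mol in eight cases of ten; a barrier by itself moves by 6.2 kcal/mol in the median, at least twice as far as a gap (0.5 kcal/mol); how true either level is lies outside these numbers.

For this pair the gap's move is 0.3 kcal/mol: within the 1.1 kcal/mol that covers eight cases of ten; the trimethylsilyl member has the lower barrier at B3LYP-D3(BJ)/def2-SVP and at ωB97M-V/def2-TZVP alike: the order holds.

How often such an estimate holds was counted on some computed cases of the class; for further cases it may hold less often.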